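Student: How high is the barrier of this step, when one and the same saddle point can be quoted with several numbers?

Tutor: Let us begin with the structures: `C(F)(F)(c1cccc2c(O)c(C(Nc3nccn3C)=O)c[n:7]c21)F.[CH2:9]([Br:4])C=C>>n1ccn(c1NC(c1c[n+:7]([CH2:9]C=C)c2c(C(F)(F)F)cccc2c1O)=O)C.[Br-:4]`. In the substrate, N7 is a ring atom with two carbon neighbours. One of them carries only a hydrogen; the other is a ring-fusion carbon, and the carbon beside that one bears the trifluoromethyl group. In the allyl bromide, C9 is a methylene carbon that carries Br4 and the vinyl group. Between the two sides of the arrow, N7-C9 forms and C9-Br4 breaks. In the product, N7 bears a positive formal charge and Br4 stands alone as bromide. The step is a halide displacement at carbon by the ring nitrogen of a pyridine-type heteroarene.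

Two things are open. Which kind of energy stands behind a quoted barrier? And where does the count begin? Now to the energies: gas-phase electronic energy is meant, counted from the separated molecules, save where noted. Behind both energies and geometries stands OrbMol v2, a neural network potential. The step has a 36.8 kcal/mol barrier in electronic energy above the isolated molecules. The path was traced from a single initial conformer.

What happens to that figure once the vibrations enter? The treatment of low modes after Grimme gives each vibration an entropy between that of a harmonic oscillator and that of a free rotor, and the softer the vibration, the closer to the rotor, while zero-point energy and enthalpy stay harmonic. On the scale of free energy (1 atm, 298 K, low modes after Grimme), the barrier counted from the separate molecules stands 14.5 kcal/mol above its value in electronic energy. The saddle point then carries a 51.3 kcal/mol barrier in free energy above the isolated molecules.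

Now the second zero: the two partners in contact, as a pair, in place of two molecules apart. Back in electronic energy, the step shows a 43.1 kcal/mol barrier in electronic energy above the complex of the two partners. The electronic barrier is 6.3 kcal/mol higher from the two partners' complex than from the separated molecules. In free energy, the same saddle point carries a 44.8 kcal/mol barrier in free energy above the two partners' complex. The potential approximates ωB97M-V in def2-TZVPD.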